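`CCC/[C:4](=[CH:7]/[N-:6][N+:2]#[C:10]C)[CH3:5]`

A: H5-C10 has to form and H5-C5 has to break in `CCC/[C:4](=[CH:7]/[N-:6][N+:2]#[C:10]C)[CH3:5]>>CCC[C:4](/[CH:7]=[N:6]\[N:2]=[CH:10]\C)=[CH2:5]`. As drawn, from left to right, this step is a [1,6] shift of hydrogen from a methyl group, cis to the dipole on the far carbon of the vinyl group, to the nitrile carbon of an N-vinyl nitrile imine, giving an azine. This shift is one of two rival steps of this nitrile imine, and this calculation does not show it to beat the other, ring closure to a 4H-pyrazole.

B: Take me through the left side, atom by atom.

A: H5 is on C5, a methyl carbon bound to C4. C4 also carries the propyl chain and is double-bonded to C7, which has one hydrogen. C7 is bound to N6, the atom with the formal negative charge. N6 is bound to N2, the atom with the formal positive charge, and N2 is triple-bonded to C10. C10 carries the other methyl group and has no hydrogen of its own.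

B: And the right side?

A: C5 is a methylene end with two hydrogens, double-bonded to C4. C10 has gained H5 and keeps its methyl group. C5-C4 rises to a double bond, C4-C7 drops to a single bond and C7-N6 rises to a double bond. N2-C10 is drawn triple on the left and double on the right. Neither N6 nor N2 bears a formal charge on this side.

B: H5 moves between the two ends of the chain C5, C4, C7, N6, N2, C10, then. The propyl chain on C4 and the methyl group on C10 keep their bonds as drawn. Name the conventions for the numbers.

A: For the energies, what follows is electronic energy at B3LYP-D3(BJ)/def2-SVP in the gas phase, with each barrier counted from the minimum at the reactant end of the path, wherever nothing else is named. For the bonds, the bond orders are of Wiberg's kind, in the IAO basis and the charges are IAO charges.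

B: Look at H5 between C5 and C10. How do H5-C10 and H5-C5 stand close to the top of the climb?

A: The point at 49% of the stretch of the path in which the bonds change has an electronic energy at B3LYP-D3(BJ)/def2-SVP in the gas phase of 19.0 kcal/mol above the minimum at the reactant end of the path, with 1.44 Å for H5-C10 (bond order 0.36), 1.30 Å for H5-C5 (0.56).

B: How high is the barrier?

A: The calculation gives a barrier of 19.2 kcal/mol at B3LYP-D3(BJ)/def2-SVP in the gas phase, in electronic energy, above the minimum at the reactant end of the path. Beside it stands a barrier of 21.4 kcal/mol at ωB97M-V/def2-TZVP//B3LYP-D3(BJ)/def2-SVP in the gas phase, in electronic energy, above the minimum at the reactant end of the path.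

B: Where does the transition state lie?

A: The transition state comes at 51% of the stretch of the path in which the bonds change.

B: And how far have the bond changes come there?

A: Judged by how far the bond changes have come at the transition state, 46% on average (under 40% early, over 60% late), the transition state is central; the per cent of the stretch says where it lies on the way, which is another measure. The path runs in one stage.

B: Stay with H5, C5 and C10. How do H5-C10 and H5-C5 stand on the far side of the top?

A: The point at 93% of the stretch of the path in which the bonds change has an electronic energy at B3LYP-D3(BJ)/def2-SVP in the gas phase of 3.3 kcal/mol above the minimum at the reactant end of the path, with 1.10 Å for H5-C10 (bond order 0.86), 1.96 Å for H5-C5 (0.05). From the point at 93% of that stretch the energy has 26.4 kcal/mol yet to fall to the minimum at the product end of the path. The step comes out with a -23.1 kcal/mol reaction energy at B3LYP-D3(BJ)/def2-SVP in the gas phase, in electronic energy, between the minima at the two ends of the path.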